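What does this step do to the bonds of its one reactant?

The step as drawn is `C[C:8]1=[C:5](C)[CH2:2][N:3]=[N:7][CH2:6]1>>C[C:8]([C:5](C)=[CH2:2])=[CH2:6].[N:3]#[N:7]`, with a methylene group at each carbon that loses its bond to nitrogen, C2 on N3 and C6 on N7, and a methyl group on each of C5 and C8, the alkene carbons next to those methylene groups.

As drawn, from left to right, this step is a retro-Diels-Alder loss of dinitrogen from a 3,6-dihydropyridazine to a diene.

The reactant `C[C:8]1=[C:5](C)[CH2:2][N:3]=[N:7][CH2:6]1` is a six-membered ring of four carbons and two nitrogens, with one double bond between N3 and N7 and another between C5 and C8. The product side holds two molecules: the open-chain diene `[CH2:6]=[C:8](C)[C:5](=[CH2:2])C` and dinitrogen `[N:3]#[N:7]`. C2-N3 breaks, and C6-N7 breaks. These two breaks open the ring at both nitrogens and leave N3 and N7 as one molecule, in which they share a triple bond. Among the carbons, C2-C5 rises to a double bond, C8-C6 rises to a double bond, and C5-C8 drops to a single bond, so C2, C5, C8 and C6 form a chain with a methylene end at C2 and at C6.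

Energies, geometries and harmonic frequencies alike come from B3LYP-D3(BJ)/def2-SVP, gas phase; the two reaction energies told here are taken between the separate, relaxed molecules of the two sides, as the product side's energy less the reactant side's; throughout this class one molecule becomes two; 298.15 K, every species an ideal gas at 1 atm. The correction of this step is -13.6 kcal/mol: its reaction energy is -30.3 kcal/mol in electronic energy and -43.9 kcal/mol in free energy. One molecule ends as two, so vibration has turned into free motion: the entropy term alone comes to -11.3 kcal/mol; zero-point energy and thermal enthalpy make up the other -2.3 kcal/mol of the correction. Whatever the class, over 8,144 computed steps in which one molecule becomes two, the largest with 24 non-hydrogen atoms, the median correction is -15.1 kcal/mol, four in five from -17.1 kcal/mol to -13.3 kcal/mol; for a step whose class is not counted, that gives: electronic reaction energy less 15.1 kcal/mol, margin 2.0 kcal/mol. The margin is too narrow for some kinds of splitting, though, which take off about 18 kcal/mol. Counting this class alone, 345 steps give a median correction of -14.8 kcal/mol, four in five between -15.4 kcal/mol and -14.1 kcal/mol; this step's own correction lies over that range. For a further step of the class: take 14.8 kcal/mol off its electronic reaction energy to obtain the one in free energy; margin 0.7 kcal/mol, as far as that range reaches from the median; what the margin covers is the correction's spread, not the error of a reaction energy. This step by the coarser rule: -45.4 kcal/mol, against -43.9 kcal/mol from the calculation, a gap of 1.5 kcal/mol, inside that rule's margin of 2.0 kcal/mol. The class's rule, worked likewise: -30.3 kcal/mol less 14.8 kcal/mol gives -45.1 kcal/mol, 1.2 kcal/mol from the computed -43.9 kcal/mol, outside the class's margin of 0.7 kcal/mol; the nearer estimate is the class's. On the same geometries the more reliable ωB97M-V/def2-TZVP gives this step an electronic reaction energy of -36.0 kcal/mol.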